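Study note on one step, drawn as `CC[C:4]#[N+:7][CH2-:5].C[C:6]#[C:9]c1ccc(C#N)cc1>>CC[C:4]1=[N:7][CH2:5][C:6](C)=[C:9]1c1ccc(C#N)cc1`. The forecaster reasoned, probably mistakenly, that the methylene carbon C5 would be the nucleophilic end of the ylide and that the nitrilium carbon C4 would be the electrophilic end; in the usual picture of a simple nitrile ylide, the nitrilium carbon is the nucleophilic end. As drawn, from left to right, this step is a 1,3-dipolar cycloaddition of a nitrile ylide to an alkyne. Partner A is `[CH2-:5][N+:7]#[C:4]CC`, which bears C4, C5 and N7, and partner B is `C[C:6]#[C:9]c1ccc(C#N)cc1`, which bears C6 and C9. C4 carries an ethyl group and is triply bonded to N7, and N7 is joined to C5. C6 and C9 are the two alkyne carbons, triply bonded to each other. C6 carries a methyl group, and C9 carries a benzene ring with a cyano group in the para position. Two bonds form, C4-C9 and C5-C6. The drawn product holds a five-membered ring with a carbon-nitrogen double bond in it.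

The forecaster argued that negative charge developing at C9 would spread into the para-cyanophenyl ring. It reasoned that C5-C6 should therefore run ahead of C4-C9 at the transition state. The forecaster expected the shorter forming distance on C5-C6 and the longer one on C4-C9. The forecaster pictured the ylide as a high-lying and strongly nucleophilic dipole. An alkyne with that electron-poor aryl ring should leave a small energy gap to the dipole, so the barrier above the pre-reaction complex should be low. The forecaster judged that the methyl group on the alkyne would slow the reaction a bit. It expected an early transition state with long forming bonds because the ring closure should be strongly exothermic.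

Now to the calculation. Here the level is ωB97M-V/def2-TZVP//B3LYP-D3(BJ)/def2-SVP in the gas phase, energies are told in electronic energy and a barrier is measured from the complex of the two partners, save where something else is named. The path runs in one stage, and the saddle point carries a single imaginary frequency of 307i cm-1. From one end of the path to the other the calculation has a -89.4 kcal/mol reaction energy in electronic energy between the minima at the two ends of the path at ωB97M-V/def2-TZVP//B3LYP-D3(BJ)/def2-SVP in the gas phase. The climb itself is a barrier that comes to 13.1 kcal/mol in electronic energy above the complex of the two partners at ωB97M-V/def2-TZVP//B3LYP-D3(BJ)/def2-SVP in the gas phase. The blind forecast of 9.0 kcal/mol for the barrier in electronic energy above the complex of the two partners at ωB97M-V/def2-TZVP//B3LYP-D3(BJ)/def2-SVP in the gas phase was 4.1 kcal/mol too low.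

Now the geometry of that saddle point. The optimised structure has a C4-C9 distance of 2.52 Å at the transition state. The forecast of 2.60 Å for C4-C9 was 0.08 Å too long, which counts as a hit. For the other forming bond the same structure has a C5-C6 distance of 2.43 Å. The forecast of 2.25 Å for C5-C6 was 0.18 Å too short. In the finished ring the calculation shows a C4-C9 distance of 1.49 Å at the product end of the path and a C5-C6 distance of 1.51 Å.

Next, the frontier orbitals. Partner A has the HOMO of partner A at -5.3 eV at B3LYP-D3(BJ)/def2-SVP, and partner B has the LUMO of partner B at -2.0 eV at B3LYP-D3(BJ)/def2-SVP. The gap from the HOMO of partner B to the LUMO of partner A at B3LYP-D3(BJ)/def2-SVP, 6.6 eV, is larger than the gap from the HOMO of partner A to the LUMO of partner B at B3LYP-D3(BJ)/def2-SVP, 3.3 eV.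

The charges are IAO charges and the bond orders are of Wiberg's kind, in the IAO basis, at B3LYP-D3(BJ)/def2-SVP. On the flow of charge, partner A has given up 0.19 e of charge at the transition state, and partner B has taken up 0.19 e of charge at the transition state. Around the forming bonds the saddle point has a C9-C6 bond order of 2.51 at the transition state and a C5-N7 bond order of 1.40. The forming bonds themselves stand at a C4-C9 bond order of 0.14 and a C5-C6 bond order of 0.23. C4-C9 makes up 20% of the stretching of the two forming bonds in the imaginary mode, and C5-C6 makes up 80% of the stretching of the two forming bonds in the imaginary mode. C4-C9 has made 14% of its change in bond order at the transition state, and C5-C6 has made 22% of its change in bond order. The two forming bonds have made 18% of their change in bond order on average. The blind forecast that the transition state would be early holds: the saddle point is early.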